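Let us start with what is on the board: `COC(=O)[C:2]#[N+:3][N-:8]C.CC(C)[C:7]#[CH:1]>>COC(=O)[c:2]1[n:3][n:8](C)[cH:1][c:7]1C(C)C`. On the first partner, C2 carries the ester group, N8 carries a methyl group, and N3 stands between them. On the second partner, C7 carries the isopropyl group and C1 carries a hydrogen. C7 and C1 are the two carbons of the triple bond, and C2 and N8 are the two ends of the three-atom chain. As drawn, from left to right, this step is a 1,3-dipolar cycloaddition of a nitrile imine to an alkyne. Two bonds form: C2-C7 and N8-C1. The product has a five-membered ring, with the ester group and the isopropyl group on neighbouring carbons.

Before any numbers, let us follow what a forecaster made of these structures. The forecaster reasoned that both partners were reactive. The forecaster thought C2 the electron-poor end of the dipole and C1 the nucleophilic end of the alkyne. It judged that joining C2 to C7 would be a mismatch. It expected the ester group beside the isopropyl group to push the barrier up as well. The forecaster reasoned that two new sigma bonds and an aromatic ring should carry the step downhill. It expected that ring to outweigh the cost of the two groups standing side by side.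

Now we need energies. The setting, unless another is named: electronic energy, ωB97M-V/def2-TZVP//B3LYP-D3(BJ)/def2-SVP, the gas phase, with a barrier measured from the complex of the two partners. For the climb, the calculation gives a 13.1 kcal/mol barrier at ωB97M-V/def2-TZVP//B3LYP-D3(BJ)/def2-SVP in the gas phase, in electronic energy, above the complex of the two partners. The blind forecast of 15.0 kcal/mol for the barrier in electronic energy above the complex of the two partners at ωB97M-V/def2-TZVP//B3LYP-D3(BJ)/def2-SVP in the gas phase was 1.9 kcal/mol too high, which counts as a hit.

That number is one of several for the same saddle point, so let us walk through the kinds of energy. Zero-point energy comes first, and with it we write a 13.0 kcal/mol barrier at ωB97M-V/def2-TZVP//B3LYP-D3(BJ)/def2-SVP in the gas phase, in electronic energy with zero-point energy, above the complex of the two partners. Enthalpy brings us to a 12.1 kcal/mol barrier at ωB97M-V/def2-TZVP//B3LYP-D3(BJ)/def2-SVP in the gas phase, in enthalpy, above the complex of the two partners. The harmonic treatment in free energy yields a 15.4 kcal/mol barrier at ωB97M-V/def2-TZVP//B3LYP-D3(BJ)/def2-SVP in the gas phase, in free energy (harmonic, 1 atm), above the complex of the two partners. Handling the low modes separately, we arrive at a 14.3 kcal/mol barrier at ωB97M-V/def2-TZVP//B3LYP-D3(BJ)/def2-SVP in the gas phase, in free energy (low modes after Grimme, 1 atm), above the complex of the two partners.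

A standard state is the reference concentration or pressure at which every species in a free energy is taken to stand. With the other standard state we have a 15.4 kcal/mol barrier at ωB97M-V/def2-TZVP//B3LYP-D3(BJ)/def2-SVP in the gas phase, in free energy (harmonic, 1 M), above the complex of the two partners. Beside it stands a 14.3 kcal/mol barrier at ωB97M-V/def2-TZVP//B3LYP-D3(BJ)/def2-SVP in the gas phase, in free energy (low modes after Grimme, 1 M), above the complex of the two partners.

Next we keep the structures and change the method. On the geometries optimised at B3LYP-D3(BJ)/def2-SVP, the saddle point's and those of the minima on both sides, the barrier in electronic energy above the complex of the two partners in the gas phase comes to 10.7 kcal/mol at B3LYP-D3(BJ)/def2-SVP, 11.7 kcal/mol at B3LYP/6-31G(d), 11.8 kcal/mol at B3LYP-D3(BJ)/def2-TZVP and 13.1 kcal/mol at ωB97M-V/def2-TZVP. Set against B3LYP-D3(BJ)/def2-SVP, B3LYP-D3(BJ)/def2-TZVP//B3LYP-D3(BJ)/def2-SVP raises the barrier, counted from the complex of the two partners, by 1.1 kcal/mol; both barriers are in electronic energy in the gas phase.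

Last, we look at where the step leads. The computed path shows a -106.0 kcal/mol reaction energy at B3LYP-D3(BJ)/def2-SVP in the gas phase, in electronic energy, between the minima at the two ends of the path. The step also has a -109.2 kcal/mol reaction energy at ωB97M-V/def2-TZVP//B3LYP-D3(BJ)/def2-SVP in the gas phase, in electronic energy, between the minima at the two ends of the path. The blind forecast of -78.0 kcal/mol for the reaction energy in electronic energy between the minima at the two ends of the path at ωB97M-V/def2-TZVP//B3LYP-D3(BJ)/def2-SVP in the gas phase was 31.2 kcal/mol too high.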